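Bonds to make and break in `COC(=O)[C:6](C#N)=[N+:4]=[N-:3].CC[C:2]#[CH:7]>>CC[C:2]1=[CH:7][C@@:6](C#N)(C(=O)OC)[N:4]=[N:3]1`: C6-C7 and N3-C2 are the two that form, and the list of bonds that break is empty. As drawn, from left to right, this step is a 1,3-dipolar cycloaddition of a diazo compound to an alkyne.

The diazo compound has a chain of three atoms: C6, N4 and N3. C6 is the carbon end of that chain, and beyond the chain it carries two groups, a cyano group and a methyl ester group, each attached through its own carbon. C6 has no hydrogen. N4 is the middle atom, drawn with a formal positive charge and double-bonded to both C6 and N3. N3 is the end atom, drawn with a formal negative charge, and it bears nothing else. The molecule as a whole is neutral.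

The alkyne is a terminal one, four carbons long, and C2 and C7 are the two carbons of its triple bond. C7 is the end carbon and carries one hydrogen. C2 is the inner carbon and carries an ethyl group. The two alkyne carbons differ as drawn, and the pairing here is C7 with C6 and C2 with N3.

Across the arrow, C6-N4 drops to a single bond. C7-C2, a triple bond in the alkyne, stands as a double bond in the product.

The product `CC[C:2]1=[CH:7][C@@:6](C#N)(C(=O)OC)[N:4]=[N:3]1` is new in its five-membered ring of C2, C7, C6, N4 and N3, and it is drawn with formal charges on none of its atoms. C6 now bears the cyano group, the ester group, N4 and C7, and it is drawn as a stereocentre. C7 keeps its hydrogen, and C2 keeps its ethyl group and now bonds to N3.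

Both barriers count from the separated molecules, at B3LYP-D3(BJ)/def2-SVP in the gas phase, with geometries and harmonic frequencies of that level; in this class two molecules meet at the saddle point. The energy that vibrations keep at absolute zero, the zero-point energy, differs between starting point and saddle point: that difference is added. In electronic energy 16.4 kcal/mol, with zero-point energy 16.9 kcal/mol: this reaction's correction comes to +0.5 kcal/mol. 227 reactions counted for the class: a median correction of +0.8 kcal/mol, four in five between +0.5 kcal/mol and +1.2 kcal/mol. A margin of 0.4 kcal/mol around the electronic barrier plus 0.8 kcal/mol took in at least four in five of these reactions: keep it for a further reaction. For this reaction the sum is 17.2 kcal/mol, the computed barrier 16.9 kcal/mol: a gap of 0.3 kcal/mol, inside the margin.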